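What can be read off the drawings before any energy is asked for? The diene `Br/[CH:7]=[CH:8]/[CH:9]=[CH2:1]` carries a bromine on C7, one end of its four-carbon chain, while the other end, C1, is a plain methylene. In the partner `CN1C(=O)[CH:3]=[CH:2]C1=O` C2 and C3 are joined by a double bond inside the imide ring, and each of them sits next to a carbonyl group; the nitrogen bears a methyl group.

Which bonds have to change to reach `CN1C(=O)[C@H:3]2[CH2:1][CH:9]=[CH:8][C@H:7](Br)[C@H:2]2C1=O`? C1-C3 forms and C7-C2 forms. C9-C8 rises to a double bond. C1-C9 drops to a single bond, C8-C7 drops to a single bond, and C3-C2 drops to a single bond. The bromine stays on C7, which becomes a stereocentre beside the ring-fusion carbon C2. At the saddle point the reacting atoms form a ring of six atoms, and the approach located is the exo one.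

How high is that saddle point, and by what measure? A convention is needed before any number means anything: unless something else is named, an energy here is an electronic energy at B3LYP-D3(BJ)/def2-SVP in the gas phase, and a barrier is counted from the separated molecules. That is also the level at which the saddle point and the minima on both sides were optimised; every other level named below is a single point on those geometries.

For the geometry's own level, the calculation finds a barrier of 9.3 kcal/mol in electronic energy above the separated molecules at B3LYP-D3(BJ)/def2-SVP in the gas phase. What is released on the way to the product? The same treatment yields a reaction energy of -51.9 kcal/mol in electronic energy between the separate, relaxed molecules of the two sides at B3LYP-D3(BJ)/def2-SVP in the gas phase.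

How firmly does the number belong to the step, and how much to the level? Take first the other level built on the same functional name. The single points return a barrier of 20.4 kcal/mol in electronic energy above the separated molecules at B3LYP/6-31G(d)//B3LYP-D3(BJ)/def2-SVP in the gas phase. Set against the starting value, in electronic energy in the gas phase, the change from B3LYP-D3(BJ)/def2-SVP to B3LYP/6-31G(d)//B3LYP-D3(BJ)/def2-SVP raises the barrier, counted from the separated molecules, by 11.1 kcal/mol. For the reaction as a whole this level has a reaction energy of -40.8 kcal/mol in electronic energy between the separate, relaxed molecules of the two sides at B3LYP/6-31G(d)//B3LYP-D3(BJ)/def2-SVP in the gas phase.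

What does the remaining level say? Here the step comes out with a barrier of 7.8 kcal/mol in electronic energy above the separated molecules at PBE0-D3(BJ)/def2-SVP//B3LYP-D3(BJ)/def2-SVP in the gas phase. Its companion value is a reaction energy of -61.4 kcal/mol in electronic energy between the separate, relaxed molecules of the two sides at PBE0-D3(BJ)/def2-SVP//B3LYP-D3(BJ)/def2-SVP in the gas phase. As for the shift, in electronic energy in the gas phase, the change from B3LYP-D3(BJ)/def2-SVP to PBE0-D3(BJ)/def2-SVP//B3LYP-D3(BJ)/def2-SVP lowers the barrier, counted from the separated molecules, by 1.5 kcal/mol.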